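`COC(=O)[CH-:7][N+:6](=O)[O-].C[C:2](=[CH2:4])[N+:1](=O)[O-]`

The forecaster thought of the carbanion at C7 when it met this reaction: `COC(=O)[CH-:7][N+:6](=O)[O-].C[C:2](=[CH2:4])[N+:1](=O)[O-]>>COC(=O)[C@@H:7]([N+:6](=O)[O-])[CH2:4][C:2](C)=[N+:1]([O-])[O-]`. As drawn, from left to right, this step is a conjugate addition to a nitroalkene. Partner A is `COC(=O)[CH-:7][N+:6](=O)[O-]`, which bears N6 and C7, and partner B is `[CH2:4]=[C:2](C)[N+:1](=O)[O-]`, which bears N1, C2 and C4.

What can be read off the drawing? C7 carries a hydrogen, a nitro group around N6 and a methyl ester group joined through its carbonyl carbon, and it bears the formal negative charge. C2 carries a methyl group and the nitro group around N1, and its double bond runs to C4, a methylene end. One bond is drawn as forming, C7-C4, and none as breaking. C4-C2 drops to a single bond, and C2-N1 rises to a double bond. In the product C4 is a methylene group between C7 and C2, and the nitrogen N1 carries two oxygens with formal negative charges.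

What sort of attack should this be? The forecaster pictured a stabilized carbanion adding to the terminal carbon and pushing the double-bond electrons onto the nitro group. It reasoned that the nitro and ester groups would spread the negative charge on C7 and leave a soft, rather weak nucleophile. It argued that the new bond would have to be fairly well formed before charge reached the acceptor.

How high should the barrier be? The forecaster reasoned that charge would be spread in the reactant and in the transition state alike. It expected a cost in lost delocalization as C7 pyramidalized.

How long should the forming bond be at the transition state? The forecaster mistakenly judged that a bond between two stabilized carbons should stay somewhat longer there than in a simple carbanion addition; in fact, stabilizing a carbanion usually makes the transition state later and the forming bond shorter.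

Where should the transition state lie along the path? The forecaster concluded that the weak nucleophile and the stabilized product would make it central.

Does the path pause anywhere between the two partners and the product? The path has a single stage.

How high is the climb to the saddle point? For the energies, energies are given in electronic energy at ωB97M-V/def2-TZVP//B3LYP-D3(BJ)/ma-def2-SVP (with p functions on hydrogen) in a conductor-like polarizable continuum model of dimethyl sulfoxide, unless something else is named, and a barrier is counted from the separated molecules; the geometries were optimised in that medium too. On the geometries optimised at B3LYP-D3(BJ)/ma-def2-SVP (with p functions on hydrogen), the saddle point's and those of the minima on both sides, the barrier in electronic energy above the separated molecules in a conductor-like polarizable continuum model of dimethyl sulfoxide comes to 4.1 kcal/mol at M06-2X/def2-TZVP, 5.5 kcal/mol at ωB97X-D/def2-TZVP and 4.9 kcal/mol at ωB97M-V/def2-TZVP. The blind forecast of 12.0 kcal/mol for the barrier in electronic energy above the separated molecules at ωB97M-V/def2-TZVP//B3LYP-D3(BJ)/ma-def2-SVP (with p functions on hydrogen) in a conductor-like polarizable continuum model of dimethyl sulfoxide came out 7.1 kcal/mol too high.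

What does the whole step deliver once the saddle point is passed? The calculation assigns it a -15.3 kcal/mol reaction energy in electronic energy between the separate, relaxed molecules of the two sides at ωB97M-V/def2-TZVP//B3LYP-D3(BJ)/ma-def2-SVP (with p functions on hydrogen) in a conductor-like polarizable continuum model of dimethyl sulfoxide.

What does each partner spend on reaching its geometry at the saddle point? The electronic distortion energy of partner A at B3LYP-D3(BJ)/ma-def2-SVP (with p functions on hydrogen) in a conductor-like polarizable continuum model of dimethyl sulfoxide, 4.4 kcal/mol, is smaller than that of partner B, 8.4 kcal/mol. Opposite these two costs stands an electronic interaction energy of -12.8 kcal/mol between the two distorted partners at the transition state at B3LYP-D3(BJ)/ma-def2-SVP (with p functions on hydrogen) in a conductor-like polarizable continuum model of dimethyl sulfoxide.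

How long is the forming bond at the saddle point? The optimised product has C7-C4 measuring 1.56 Å at the product end of the path. The saddle point itself has C7-C4 measuring 2.13 Å at the transition state. The forecast of 2.20 Å for C7-C4 came out 0.07 Å too long, which counts as a hit.

What charges do the two carbons of the forming bond hold along the way? From here on, by bond order is meant the Wiberg bond order in the IAO basis, by charge the IAO charge, at B3LYP-D3(BJ)/ma-def2-SVP (with p functions on hydrogen). The path opens with C7 with a charge of -0.27 e at the reactant end of the path and C4 with a charge of -0.23 e. The next pair is C7 with a charge of -0.20 e at the transition state and C4 with a charge of -0.21 e.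

How far have the bonds come at the saddle point? The forming bond shows a C7-C4 bond order of 0.39. C7-C4 stands at 40% of its change in bond order. Inside partner B the structure has a C4-C2 bond order of 1.44 and a C2-N1 bond order of 1.15. Inside partner A it has a C7-N6 bond order of 1.12. The blind forecast that the transition state would be central does not hold: this is an early transition state.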